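In `CO[C:8](=[O:5])[CH-:9][N+:3]#[C:6]c1cccc(Cl)c1>>CO[c:8]1[o:5][c:6](-c2cccc(Cl)c2)[n:3][cH:9]1`, C6 carries a chlorophenyl ring, with the chlorine meta to the point of attachment, and is joined by a triple bond to N3, which bears the formal positive charge. N3 is also bonded to C9, a carbon with one hydrogen and the formal negative charge. C9 is bonded to C8, the carbonyl carbon of a methyl ester group, and O5 is the carbonyl oxygen of that group. The chain O5, C8, C9, N3, C6 therefore has an oxygen at one end and the aryl-bearing carbon at the other. The step drawn here, read from left to right, is a ring closure of a C-acyl nitrile ylide to an oxazole. The product `CO[c:8]1[cH:9][n:3][c:6](-c2cccc(Cl)c2)[o:5]1` holds a five-membered ring and no formal charges. C6-O5 is the one new bond. C8-O5 drops to a single bond, and C9-C8 rises to a double bond. C6-N3, triple in the reactant, is a ring bond in the product. The methoxy group stays on C8 and the chlorophenyl ring stays on C6.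

How high is the saddle point between these two structures? How strongly does that number depend on the electronic method applied to the same geometries, and on the surroundings placed around them? And where does the path end?

The setting, unless another is named: electronic energy, ωB97M-V/def2-TZVP//B3LYP-D3(BJ)/def2-SVP, the gas phase, with a barrier measured from the reactant at its lowest located minimum. The step has a barrier that comes to 6.2 kcal/mol above the reactant at its lowest located minimum, in electronic energy at ωB97M-V/def2-TZVP//B3LYP-D3(BJ)/def2-SVP in the gas phase. Level after level on the same structures (the saddle point and the minima on both sides, from B3LYP-D3(BJ)/def2-SVP), the barrier in electronic energy above the reactant at its lowest located minimum in the gas phase reads 6.5 kcal/mol at B3LYP-D3(BJ)/def2-SVP, 7.6 kcal/mol at M06-2X/def2-TZVP, 6.2 kcal/mol at PBE0-D3(BJ)/def2-TZVP, 7.2 kcal/mol at ωB97X-D/def2-SVP and 6.2 kcal/mol at ωB97M-V/def2-TZVP. Each value can be read against the one from the level that produced the geometries, and three such comparisons come next. In electronic energy in the gas phase, the change from B3LYP-D3(BJ)/def2-SVP to M06-2X/def2-TZVP//B3LYP-D3(BJ)/def2-SVP raises the barrier, counted from the reactant at its lowest located minimum, by 1.1 kcal/mol. In the second comparison, in electronic energy in the gas phase, the change from B3LYP-D3(BJ)/def2-SVP to PBE0-D3(BJ)/def2-TZVP//B3LYP-D3(BJ)/def2-SVP moves the barrier, counted from the reactant at its lowest located minimum, by 0.3 kcal/mol: the two values count as about the same. In the third, in electronic energy in the gas phase, the change from B3LYP-D3(BJ)/def2-SVP to ωB97X-D/def2-SVP//B3LYP-D3(BJ)/def2-SVP moves the barrier, counted from the reactant at its lowest located minimum, by 0.7 kcal/mol: the two values count as about the same.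

Four continuum treatments of the surroundings then take the place of the isolated molecule. At B3LYP-D3(BJ)/def2-SVP, in electronic energy, a conductor-like polarizable continuum model of acetonitrile in place of the gas phase raises the barrier, counted from the reactant at its lowest located minimum, by 1.6 kcal/mol. For the same solvent under a second model, at B3LYP-D3(BJ)/def2-SVP, in electronic energy, the SMD (solvation model based on density) continuum model of acetonitrile in place of the gas phase raises the barrier, counted from the reactant at its lowest located minimum, by 1.6 kcal/mol. The other solvent comes next, again under two models: at B3LYP-D3(BJ)/def2-SVP, in electronic energy, a conductor-like polarizable continuum model of toluene in place of the gas phase moves the barrier, counted from the reactant at its lowest located minimum, by 0.9 kcal/mol: the two values count as about the same. With its second model, at B3LYP-D3(BJ)/def2-SVP, in electronic energy, the SMD (solvation model based on density) continuum model of toluene in place of the gas phase raises the barrier, counted from the reactant at its lowest located minimum, by 1.3 kcal/mol.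

The step shows a reaction energy of -23.4 kcal/mol between the minima at the two ends of the path, in electronic energy at B3LYP-D3(BJ)/def2-SVP in the gas phase. The step has a reaction energy of -30.0 kcal/mol between the minima at the two ends of the path, in electronic energy at ωB97M-V/def2-TZVP//B3LYP-D3(BJ)/def2-SVP in the gas phase.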